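Take first what is actually drawn: `Fc1ccccc1[C:2]#[N+:9][S-:7].CS[C:6]#[C:3]C>>CS[c:6]1[c:2](-c2ccccc2F)[n:9][s:7][c:3]1C`. On the left, C2 carries an ortho-fluorophenyl ring and is bonded to N9, and N9 is bonded to S7. N9 has the positive formal charge and S7 the negative one. The other partner has a methylthio group on C6 and a methyl group on C3. Two bonds must form, C2-C6 and S7-C3. The product holds a five-membered ring.

What kind of step is this? The step drawn here, read from left to right, is a 1,3-dipolar cycloaddition of a nitrile sulfide to an alkyne.

What could be claimed before any calculation? The forecaster judged the dipole to be fragile and high in energy. It reasoned that the transition state should come early. The forecaster concluded that the climb should be a short one. The forecaster reasoned that a weak nitrile-sulfur linkage and a triple bond would be traded for two new bonds and an aromatic ring. It concluded that the step should run strongly downhill.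

How high is the climb, and from where is it counted? What follows is electronic energy at ωB97M-V/def2-TZVP on geometries from B3LYP-D3(BJ)/def2-SVP in the gas phase wherever nothing else is named, with each barrier counted from the separated molecules. For this saddle point the calculation gives a barrier of 10.9 kcal/mol in electronic energy above the separated molecules at ωB97M-V/def2-TZVP//B3LYP-D3(BJ)/def2-SVP in the gas phase. The blind forecast of 12.0 kcal/mol for the barrier in electronic energy above the separated molecules at ωB97M-V/def2-TZVP//B3LYP-D3(BJ)/def2-SVP in the gas phase was 1.1 kcal/mol too high, which counts as a hit.

Can a bare electronic energy stand for the barrier, though? Zero-point energy is the vibrational energy that a molecule keeps even at absolute zero. Including it gives a barrier of 11.4 kcal/mol in electronic energy with zero-point energy above the separated molecules at ωB97M-V/def2-TZVP//B3LYP-D3(BJ)/def2-SVP in the gas phase. Enthalpy is the next kind to ask about, and the calculation yields a barrier of 11.2 kcal/mol in enthalpy above the separated molecules at ωB97M-V/def2-TZVP//B3LYP-D3(BJ)/def2-SVP in the gas phase. Free energy brings a barrier of 24.2 kcal/mol in free energy (harmonic, 1 atm) above the separated molecules at ωB97M-V/def2-TZVP//B3LYP-D3(BJ)/def2-SVP in the gas phase. What does the treatment of the low modes do to that figure? It brings a barrier of 25.2 kcal/mol in free energy (low modes after Grimme, 1 atm) above the separated molecules at ωB97M-V/def2-TZVP//B3LYP-D3(BJ)/def2-SVP in the gas phase. A change of standard state then brings a barrier of 22.3 kcal/mol in free energy (harmonic, 1 M) above the separated molecules at ωB97M-V/def2-TZVP//B3LYP-D3(BJ)/def2-SVP in the gas phase and a barrier of 23.3 kcal/mol in free energy (low modes after Grimme, 1 M) above the separated molecules at ωB97M-V/def2-TZVP//B3LYP-D3(BJ)/def2-SVP in the gas phase.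

Does the answer rest on the choice of method? Keep the geometries and put the question again. With the saddle point and the minima on both sides kept as optimised at B3LYP-D3(BJ)/def2-SVP, the barrier in electronic energy above the separated molecules in the gas phase comes to 7.5 kcal/mol at B3LYP-D3(BJ)/def2-SVP, 8.0 kcal/mol at B3LYP-D3(BJ)/6-31G(d), 12.0 kcal/mol at M06-2X/6-311+G(d,p), 7.2 kcal/mol at PBE0-D3(BJ)/def2-SVP and 10.9 kcal/mol at ωB97M-V/def2-TZVP. Seen as a shift, in electronic energy in the gas phase, the change from B3LYP-D3(BJ)/def2-SVP to M06-2X/6-311+G(d,p)//B3LYP-D3(BJ)/def2-SVP raises the barrier, counted from the separated molecules, by 4.5 kcal/mol. In the same way, in electronic energy in the gas phase, the change from B3LYP-D3(BJ)/def2-SVP to B3LYP-D3(BJ)/6-31G(d)//B3LYP-D3(BJ)/def2-SVP moves the barrier, counted from the separated molecules, by 0.4 kcal/mol, which counts as about the same, and in electronic energy in the gas phase, the change from B3LYP-D3(BJ)/def2-SVP to PBE0-D3(BJ)/def2-SVP//B3LYP-D3(BJ)/def2-SVP moves the barrier, counted from the separated molecules, by 0.4 kcal/mol, which counts as about the same.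

What of the surroundings, so far left out? Going from the gas phase to a conductor-like polarizable continuum model of acetonitrile at B3LYP-D3(BJ)/def2-SVP, in electronic energy, raises the barrier, counted from the separated molecules, by 2.2 kcal/mol, and going from the gas phase to the SMD (solvation model based on density) continuum model of acetonitrile at B3LYP-D3(BJ)/def2-SVP, in electronic energy, raises the barrier, counted from the separated molecules, by 2.9 kcal/mol. For the second solvent, going from the gas phase to a conductor-like polarizable continuum model of toluene at B3LYP-D3(BJ)/def2-SVP, in electronic energy, raises the barrier, counted from the separated molecules, by 1.1 kcal/mol, and going from the gas phase to the SMD (solvation model based on density) continuum model of toluene at B3LYP-D3(BJ)/def2-SVP, in electronic energy, raises the barrier, counted from the separated molecules, by 2.6 kcal/mol.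

Where, finally, does the step lead? The path ends with a -67.3 kcal/mol reaction energy in electronic energy between the minima at the two ends of the path at B3LYP-D3(BJ)/def2-SVP in the gas phase. The step also shows a -77.4 kcal/mol reaction energy in electronic energy between the minima at the two ends of the path at ωB97M-V/def2-TZVP//B3LYP-D3(BJ)/def2-SVP in the gas phase. The calculation adds a -85.1 kcal/mol reaction energy in electronic energy between the separate, relaxed molecules of the two sides at ωB97M-V/def2-TZVP//B3LYP-D3(BJ)/def2-SVP in the gas phase. The blind forecast of -70.0 kcal/mol for the reaction energy in electronic energy between the separate, relaxed molecules of the two sides at ωB97M-V/def2-TZVP//B3LYP-D3(BJ)/def2-SVP in the gas phase was 15.1 kcal/mol too high.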